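`CC(C)(C)O/[C:8]([CH:11]=[CH2:7])=[CH:10]/[CH:1]=[CH:2]\[CH3:6]>>CC(C)(C)O[C:8](=[CH:11]/[CH3:7])/[CH:10]=[CH:1]\[CH:2]=[CH2:6]`

`FC(F)(F)/[C:8]([CH:11]=[CH2:7])=[CH:10]/[CH:1]=[CH:2]\[CH3:6]>>FC(F)(F)[C:8](=[CH:11]/[CH3:7])/[CH:10]=[CH:1]\[CH:2]=[CH2:6]`

One class holds both reactions shown: taken from left to right as drawn, either one is a [1,7]-sigmatropic hydrogen shift.

The single change between the two structures is the group on C8: the tert-butoxy member bears a tert-butoxy group there, bound through its oxygen, and the trifluoromethyl member a trifluoromethyl group, bound through its carbon. On the left-hand side of each reaction stands an open chain of seven carbons, in the sequence C7, C11, C8, C10, C1, C2, C6, with a methylene end at C7 and a methyl end at C6 that carries H6. On the right-hand side stands the same chain with the ends exchanged: C7 is the methyl end and carries the former H6, and C6 is the methylene end. The right-hand side has the new bond H6-C7, and H6-C6 is lost. C6-C2, C1-C10 and C8-C11 each rise to a double bond, while C2-C1, C10-C8 and C11-C7 each drop to a single bond. On both sides the changed group stands on C8, itself an atom whose bonds change: C8 is two bonds from C7 and four bonds from C6.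

The structures of reactants and products were optimised once, at B3LYP-D3(BJ)/def2-SVP, and both levels use them; a reaction energy is, for both members, the difference between the reactant and the product, each at its lowest located minimum, left-hand side subtracted from right-hand side; neither the kind of energy nor the medium changes: each number is an electronic reaction energy in the gas phase; lower means further towards the negative; at 1.0 kcal/mol or less apart, two reaction energies are too close to call.

The reaction energies at B3LYP-D3(BJ)/def2-SVP are 0.9 kcal/mol (the tert-butoxy member) and 1.2 kcal/mol (the trifluoromethyl member), 0.3 kcal/mol from each other: no lower member is named.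

At ωB97M-V/def2-TZVP the tert-butoxy member shows a reaction energy of 1.0 kcal/mol, the trifluoromethyl member one of -0.8 kcal/mol: the trifluoromethyl member is lower in reaction energy by 1.8 kcal/mol.

The difference, the trifluoromethyl member's reaction energy less the tert-butoxy member's, is what a formal exchange would cost or give: the trifluoromethyl member's reaction forwards together with the tert-butoxy member's backwards.

The tert-butoxy member's reaction energy shifts by +0.1 kcal/mol between B3LYP-D3(BJ)/def2-SVP and ωB97M-V/def2-TZVP; the trifluoromethyl member's shifts by -2.0 kcal/mol: the difference goes from +0.3 kcal/mol to -1.8 kcal/mol, a change of 2.1 kcal/mol.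

From 66 reactions of this class 164 pairs were formed and counted: signs aside, the median is 0.7 kcal/mol for a reaction energy's shift and 1.2 kcal/mol for a difference's change, and 2.3 kcal/mol bounds the change in eight pairs out of ten; of 96 pairs with a lower member at B3LYP-D3(BJ)/def2-SVP, that member is still the lower at ωB97M-V/def2-TZVP in 80, the other one in none, and the call is too close in 16; this pair is one of the pairs counted for the class.

If a further pair from the class is to be judged, carry the difference at B3LYP-D3(BJ)/def2-SVP over unchanged; eight times out of ten the difference at ωB97M-V/def2-TZVP lies within 2.3 kcal/mol of that; of the 96 ranked pairs the ranking survives in 80; in this class one reaction energy alone shifts no more than a difference changes: 0.7 kcal/mol against 1.2 kcal/mol in the median; what is measured is the change of level, not the error of either level.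

In this pair the difference changes by 2.1 kcal/mol, within the rule's 2.3 kcal/mol; no ranking can be given at B3LYP-D3(BJ)/def2-SVP; at ωB97M-V/def2-TZVP the trifluoromethyl member is the lower.

How often such an estimate holds was counted on some computed cases of the class; for further cases it may hold less often.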